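`n1c2c(ccc(OC)c2)n[c:7](c1NCc1ccccc1)[Cl:6].[NH:3]1CCCC1`

What are the barrier and the lengths of C7-N3 and C7-Cl6 at the transition state for `n1c2c(ccc(OC)c2)n[c:7](c1NCc1ccccc1)[Cl:6].[NH:3]1CCCC1>>c1c(cccc1)CNc1[c:7]([NH+:3]2CCCC2)nc2ccc(OC)cc2n1.[Cl-:6]`?

The forecaster saw the structures, the bonds that change, the level and the medium, and it saw no number of the calculation. In the substrate `C(Nc1nc2c(n[c:7]1[Cl:6])ccc(c2)OC)c1ccccc1`, chlorine sits on C7. This atom is a ring carbon between a ring nitrogen and the carbon that bears the benzylamino group. The pyrrolidine `C1CCC[NH:3]1` brings its nitrogen, N3. C7-N3 forms and C7-Cl6 breaks. In the product `c1cc(CNc2[c:7]([NH+:3]3CCCC3)nc3ccc(OC)cc3n2)ccc1`, N3 is bonded to C7 and carries a formal positive charge, and chlorine stands apart as chloride, `[Cl-]`. The step is an attack of a neutral amine at a heteroaryl carbon that bears chlorine.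

The forecaster judged a stable addition intermediate unlikely. The forecaster expected one fairly late transition state separating charge. It reasoned that the ring nitrogens should activate C7 by accepting charge. The forecaster argued that the benzylamino group should oppose that charge and raise the barrier slightly. It reasoned that joining two molecules should add a further free-energy cost. The forecaster reasoned that a late transition state carrying separated charge should have C7-N3 well advanced. It expected C7-Cl6 to be clearly stretched, with chloride partly departed.

Now the calculation. Behind coordinates and energies stands OrbMol v2, which is a neural network potential. Barriers count from the separated molecules, in gas-phase free energy (Grimme's treatment of low modes, at 298 K and 1 atm), unless said otherwise.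

The height of the step comes first, and the calculation arrives at a barrier of 29.4 kcal/mol. The blind guess of 34.0 kcal/mol for the barrier lies 4.6 kcal/mol over the calculated value. The path was traced from a single initial conformer.

The structure of the saddle point comes next. GFN2-xTB yielded the Wiberg bond orders and the charges. Between the two molecules, the pyrrolidine has given up charge at the transition state, and the substrate has taken up charge at the transition state.

The forming bond is the first to examine. The product has C7-N3 measuring 1.46 Å at the product end of the path. The optimised saddle point carries a bond order of 0.52 for C7-N3 in the transition state and a C7-N3 distance of 1.78 Å in the transition structure. The guess of 1.65 Å for C7-N3 is 0.13 Å shorter than the calculated value.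

The breaking bond remains. The reactant has C7-Cl6 measuring 1.74 Å at the start of the path. The saddle point carries a bond order of 0.71 for C7-Cl6 in the transition state and a C7-Cl6 distance of 1.94 Å in the transition structure. The guess of 2.25 Å for C7-Cl6 is 0.31 Å longer than the calculated value. The potential was built to copy ωB97M-V in def2-TZVPD. A correction fitted to DFT on like steps lowered the energy of the saddle point by three tenths of a kcal/mol.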